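`CC(=O)[C:3]1=[CH:9][CH:4]=[CH:1][C@H:6]1[Si:5](C)(C)C>>CC(=O)[C:3]1=[CH:6][C@H:1]([Si:5](C)(C)C)[CH:4]=[CH:9]1`

`C[Si:5](C)(C)[C@@H:6]1[CH:1]=[CH:4][CH:9]=[C:3]1F>>C[Si:5](C)(C)[C@H:1]1[CH:6]=[C:3](F)[CH:9]=[CH:4]1`

The two reactions drawn here belong to one class: read from left to right, each is a [1,5]-sigmatropic shift of a silyl group around a cyclopentadiene ring.

The single change between the two structures is the group on C3: an acetyl group in the acetyl member, a fluorine atom in the fluoro member. Each reactant is a cyclopentadiene, a five-membered carbon ring with two double bonds, and a trimethylsilyl group stands on its one saturated ring carbon. Going by the labels, that carbon is C6, which holds Si5 and one hydrogen and is bonded to C1 and C3. Round the rest of the ring, C1 is double-bonded to C4, C4 singly bonded to C9, and C9 double-bonded to C3. In both reactions Si5-C1 forms and Si5-C6 breaks. In the ring, C6-C3 rises to a double bond and C4-C9 rises to a double bond, while C1-C4 drops to a single bond and C9-C3 drops to a single bond. The changed group therefore sits next to C6, the atom that loses silicon; C3 itself has no bond to silicon on either side of the arrow. C1, the atom that gains silicon, has no direct bond to C3. Each product is a cyclopentadiene with the trimethylsilyl group on C1, and the group on C3 now stands on the C6-C3 double bond.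

Both media use one set of geometries, optimised in the gas phase; for either member a barrier is the height above the reactant at its lowest located minimum; no lower barrier is named where the two lie within 1.0 kcal/mol; the barriers are given in electronic energy, all of them at B3LYP-D3(BJ)/def2-SVP.

In the gas phase one finds a barrier of 14.6 kcal/mol for the acetyl member and of 16.8 kcal/mol for the fluoro member; the acetyl member's is the lower by 2.2 kcal/mol.

In a conductor-like polarizable continuum model of acetonitrile, the acetyl member has a barrier of 13.2 kcal/mol and the fluoro member one of 16.2 kcal/mol, a gap of 3.0 kcal/mol with the acetyl member as the lower.

Between the gas phase and the conductor-like model of acetonitrile the two barriers move by -1.4 kcal/mol (the acetyl member) and -0.6 kcal/mol (the fluoro member); with its sign, as the fluoro member's barrier less the acetyl member's, the gap reads +2.2 kcal/mol and then +3.0 kcal/mol: a move of 0.8 kcal/mol.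

Over 132 counted pairs, made of 107 reactions of this class, a barrier's move has a median size of 0.1 kcal/mol, a gap's move one of 0.2 kcal/mol, and eight of ten gaps move by no more than 0.5 kcal/mol; the order that is called in the gas phase, in 98 pairs, stands in the conductor-like model of acetonitrile in 95, is turned round in none and is too close to call in 3; this pair is among those counted.

Where a further pair of the class comes in, the estimate of the gap in the conductor-like model of acetonitrile is the gap in the gas phase, to within 0.5 kcal/mol in eight cases of ten; a barrier's own median move, 0.1 kcal/mol, does not exceed a gap's 0.2 kcal/mol; what is counted is what the change of medium does to a pair's gap, not the error of the continuum model.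

This pair's gap moves by 0.8 kcal/mol, beyond the allowance of 0.5 kcal/mol; and the order stands: the lower barrier is the acetyl member's in the gas phase and in the conductor-like model of acetonitrile.

How often such an estimate holds was counted on some computed cases of the class; for further cases it may hold less often.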